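`CC(C)C=[C:8]=[O:3].O=[C:1]=[CH:6]C(F)(F)F`

C6-C8 forms, C1-O3 forms, C6-C1 drops to a single bond and C8-O3 drops to a single bond. That is the full set of changes for this step, written out as `CC(C)C=[C:8]=[O:3].O=[C:1]=[CH:6]C(F)(F)F>>CC(C)/C=[C:8]1\[O:3][C:1](=O)[C@H:6]1C(F)(F)F`.

Now the partners. The isopropyl ketene is `CC(C)C=[C:8]=[O:3]`. O3 is double-bonded to C8, and C8 is double-bonded to an unlabelled carbon that carries one hydrogen and the isopropyl group. C8 itself has no substituent, so the isopropyl group stands one carbon away from this reacting atom. The trifluoromethyl ketene is `O=[C:1]=[CH:6]C(F)(F)F`. Its central carbon is C1, double-bonded to an unlabelled oxygen on one side and to C6 on the other. C6 carries one hydrogen and the trifluoromethyl group, so that group stands directly on a reacting atom.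

Note for later: the isopropyl ketene reacts across its carbon-oxygen double bond, the trifluoromethyl ketene across its carbon-carbon double bond. The other double bond of each partner is still there in the product.

The product is `CC(C)/C=[C:8]1\[O:3][C:1](=O)[C@H:6]1C(F)(F)F`. It contains a four-membered ring of three carbons and one oxygen. Going round the ring: C8, O3, C1, C6, and back to C8. C8 keeps its double bond to the carbon with the isopropyl group, and that double bond now lies outside the ring, with its geometry specified as drawn. C1 keeps its unlabelled oxygen as a carbonyl group and is also bonded to O3, which gives a cyclic ester link. C6 is the ring carbon between C1 and C8. It still has its hydrogen and its trifluoromethyl group, and it is the stereocentre of the product, drawn with one defined configuration.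

As drawn, this reaction is a [2+2] cycloaddition of two ketenes to a 4-alkylidene beta-lactone (the diketene type); a card of that class is counted over 35 such reactions that we have computed ourselves, each with a path that joins its two ends; all of them pair two monosubstituted ketenes, have an acceptor group, an alkyl group or a group bound through O, N, S or Se as their varied group, and have 11 to 14 non-hydrogen atoms in all. Energies are electronic energies at ωB97M-V/def2-TZVP//B3LYP-D3(BJ)/def2-SVP in the gas phase; a barrier counts from the separated molecules. From 11.2 kcal/mol to 25.5 kcal/mol run the middle eight tenths of the card's barriers; the median of all is 18.5 kcal/mol. With each member left out in turn, the median of the others misses its barrier by 4.8 kcal/mol on the mean and comes within two kcal/mol for 26% of them. Left out in its turn, this reaction is given 18.4 kcal/mol. The calculation gives a barrier of 26.0 kcal/mol. Among the card's barriers this one lies over the upper end of the span that holds eight of ten. The estimate missed by 7.6 kcal/mol, too low; that is larger than the card's mean error of 4.8 kcal/mol. At the saddle point, for C6-C8 the card's middle eight tenths run from 1.63 Å to 1.89 Å, the card's estimate is 1.71 Å, the calculated length 1.81 Å; for C1-O3 the card's middle eight tenths run from 2.35 Å to 2.48 Å, the card's estimate is 2.41 Å, the calculated length 2.29 Å. As judged by how far its bonds have changed, the saddle point is early.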